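Let us begin with what sits around the reacting atoms in `C[C:6]([N:1]=[C:9](C)C)=[N+:8]=[C-:5]C`. C5 is drawn as a carbanion centre with one methyl group, double-bonded to the positively charged N8. N8 is double-bonded on its other side to C6, which carries a methyl group and a single bond to N1. N1 is double-bonded to C9, and C9 bears two methyl groups. So we have a chain of five atoms, C5, N8, C6, N1, C9, with the two carbon termini unbonded to one another.

Now we put the product `C[C:6]1=[N:1][C:9](C)(C)[C:5](C)=[N:8]1` beside it. The chain has become a ring of five atoms. C9-C5 forms, and that is the one new bond. C9-N1 drops to a single bond, C6-N1 rises to a double bond, and C6-N8 drops to a single bond. The formal charges on N8 and C5 are gone, and C9 has four single bonds, two of them to its methyl groups.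

What do we want to know about the saddle point? How close have the two termini come, and how much of a bond is there between them? To talk about that we need a convention: charges are IAO charges and bond orders are Wiberg bond orders in the IAO basis, at B3LYP-D3(BJ)/def2-SVP on the data set's geometries.

The calculation gives a C9-C5 distance of 2.71 Å at the transition state, and it gives C9-C5 with a bond order of 0.22. On how that compares with the two sides: C9-C5 stands at 15% of its change in bond order.

What about the three bonds inside the chain, the ones that trade their multiple character? At the saddle point the calculation finds C9-N1 with a bond order of 1.55, C6-N1 with a bond order of 1.40 and C6-N8 with a bond order of 1.33.

The drawing puts a negative formal charge on C5 and none on C9. How are the two termini charged where they meet? The calculation gives a charge of -0.04 e on C5 and a charge of 0.16 e on C9.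

Which side does this picture look like? On that the verdict of the calculation is plain: this is an early transition state.

Only now do we ask about heights, and for that we fix the terms: energies are given in electronic energy at B3LYP-D3/TZVP in the gas phase, unless something else is named, and a barrier is counted from the reactant as the data set optimised it on its own. The RGD1 data set reports no path followed from this saddle point at a DFT level; it assigned the saddle point to this reaction with a trained classifier; the energies, at B3LYP-D3/TZVP, are the set's own, and the bond orders and charges are ours, at B3LYP-D3(BJ)/def2-SVP on the set's geometries. The data set lists this step in the opposite direction: the side told here as the reactant is the one that it lists as the product, and the barrier told here is counted from the data set's own energies of the saddle point and of that side.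

How high is the climb to ring closure? The calculation gives a 10.1 kcal/mol barrier in electronic energy at B3LYP-D3/TZVP in the gas phase (above the reactant as the data set optimised it on its own).

How do the open chain and the ring stand against one another? The calculation finds a reaction energy in electronic energy at B3LYP-D3/TZVP in the gas phase (between the molecules of the two sides, each as the data set optimised it on its own) that comes to -48.8 kcal/mol.

And what does it take to open the ring again? For the way back the calculation gives a reverse barrier of 58.9 kcal/mol in electronic energy at B3LYP-D3/TZVP in the gas phase (above the product as the data set optimised it on its own).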